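`CS[CH:6]=[C:5]=O.C1[CH:7]=[CH:3]1`

Each ketene here carries one group on C6, and C5 next door holds the oxygen. The group therefore stands directly on a reacting atom, one bond from the other reacting ketene carbon. The four ketenes, in working order: `CS[CH:6]=[C:5]=O` (methylthio), `O=C=CCl` (chloro), `O=C=CBr` (bromo) and `O=C=CF` (fluoro). The partner is always cyclopropene, `[CH:3]1=[CH:7]C1`, with its double bond between C7 and C3 and a methylene closing the ring.

What all four share: two bonds form, C6-C3 and C5-C7. C6-C5 drops to a single bond, and C7-C3 drops to a single bond. The product has a four-membered ketone ring fused along one edge to a three-membered ring, drawn for the methylthio case in `CS[CH:6]=[C:5]=O.C1[CH:7]=[CH:3]1>>CS[C@@H:6]1[C:5](=O)[C@H:7]2C[C@@H:3]12`.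

Grouping by what is drawn: chloro, bromo and fluoro each put a single halogen atom on C6. Methylthio puts a sulfur there, and the sulfur carries a methyl.

Expectations from the structures alone. The forecaster reasoned that the ketene would be the electron-poor partner. It thought that the group on C6 would control the barrier through how well it lowered the empty orbital of the ketene and stabilised incoming negative charge. The forecaster expected that chloro would do this best because it would withdraw strongly and donate only weakly. The forecaster reasoned that bromo would come slightly above chloro because it would be less electronegative and larger near the forming C6-C3 bond. The forecaster judged that fluoro would come third because its lone pairs would raise that empty orbital. The forecaster expected that methylthio would have the highest barrier because sulfur would donate into the ketene and its methyl arm would take up room.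

Time for energies. What follows is electronic energy at ωB97M-V/def2-TZVP on geometries from B3LYP-D3(BJ)/def2-SVP in the gas phase wherever nothing else is named, with each barrier counted from the separated molecules.

Barrier heights next. The blind forecast that the barriers would rise in the order the chloro member, the bromo member, the fluoro member and the methylthio member does not hold: in rising order of the barrier in electronic energy above the separated molecules at ωB97M-V/def2-TZVP//B3LYP-D3(BJ)/def2-SVP in the gas phase: the fluoro member, 8.6 kcal/mol; the chloro member, 14.0 kcal/mol; the bromo member, 15.7 kcal/mol; the methylthio member, 18.4 kcal/mol. The four members span a range of 9.8 kcal/mol between the lowest and the highest value of the barrier in electronic energy above the separated molecules at ωB97M-V/def2-TZVP//B3LYP-D3(BJ)/def2-SVP in the gas phase in the series.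

What changes along with those barriers? One quantity at a time, starting from the saddle points themselves. Charges are IAO charges and bond orders are Wiberg bond orders in the IAO basis, at B3LYP-D3(BJ)/def2-SVP.

On position along the path, the transition state is early in all four members. Take the two new bonds in the methylthio member: C6-C3 stands at 14% of its change in bond order at the transition state of the methylthio member, and C5-C7 stands at 40% of its change in bond order. Moving to the chloro member, C6-C3 stands at 18% of its change in bond order at the transition state of the chloro member, and C5-C7 stands at 43% of its change in bond order. For the bromo member, C6-C3 stands at 19% of its change in bond order at the transition state of the bromo member, and C5-C7 stands at 45% of its change in bond order. In the fluoro member, C6-C3 stands at 17% of its change in bond order at the transition state of the fluoro member, and C5-C7 stands at 36% of its change in bond order.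

Now the geometry of the bond at C5. In rising order of the length of C5-C7 at the transition state: the bromo member, 1.87 Å, and the chloro member, 1.89 Å, about the same; the methylthio member, 1.95 Å, and the fluoro member, 1.97 Å, about the same.

And does the C5-C7 length at the transition state go along with the barrier?

Among the four members, in two of the four pairs that differ in both, the lower barrier in electronic energy above the separated molecules at ωB97M-V/def2-TZVP//B3LYP-D3(BJ)/def2-SVP in the gas phase goes with the shorter C5-C7 distance at the transition state, in the other two with the longer: the two do not go one way together; in two further pairs the barrier differs though that distance does not.

The varied group stands on C6. The charge there comes next. In rising order of the charge on C6 at the transition state: the methylthio member, -0.41 e; the bromo member, -0.35 e; the chloro member, -0.30 e; the fluoro member, 0.01 e.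

Does the charge on C6 go along with the barrier here?

Among the four members, the charge on C6 at the transition state becomes more negative as the barrier in electronic energy above the separated molecules at ωB97M-V/def2-TZVP//B3LYP-D3(BJ)/def2-SVP in the gas phase rises.

Last on my list is the reaction energy. In rising order of the reaction energy in electronic energy between the separate, relaxed molecules of the two sides at ωB97M-V/def2-TZVP//B3LYP-D3(BJ)/def2-SVP in the gas phase: the fluoro member, -67.8 kcal/mol; the chloro member, -60.9 kcal/mol; the bromo member, -59.6 kcal/mol; the methylthio member, -53.6 kcal/mol.

Does the reaction energy go along with the barrier here?

Among the four members, the reaction energy between the separate, relaxed molecules of the two sides rises with the barrier in electronic energy above the separated molecules at ωB97M-V/def2-TZVP//B3LYP-D3(BJ)/def2-SVP in the gas phase.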